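A: The step is `C(=C\C(=O)/[CH:4]=[CH:6]/c1n(C)ccn1)/C=C/c1nccn1C.[cH:1]1[cH:2][cH:9]o[cH:5]1>>C(=C\C(=O)[C@H:4]1[C@H:9]2O[C@H:5]([CH:1]=[CH:2]2)[C@@H:6]1c1n(C)ccn1)/C=C/c1n(C)ccn1`. The forecaster thought that C6 would be the electrophilic end of the alkene next to the ketone. It thought that C4 would be the less electrophilic end.

B: What did it have to go on?

A: The forecaster saw the drawings, the changing bonds, the method and the questions, but no number.

B: And the furan?

A: The forecaster pictured C5 and C9 of the furan attacking those two sites.

B: Would the two new bonds be equally long at the saddle point?

A: The forecaster reasoned that C6-C5 should be the shorter bond because charge could flow from the furan into the ketone group. It expected negative charge to build at C4 and the carbonyl oxygen.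

B: What about the imidazole ring on C6?

A: The forecaster thought that ring would donate into the enone and soften C6 as an electrophile. The forecaster concluded that the imbalance should be moderate, with C4-C9 clearly the longer bond.

B: And how high would the barrier be?

A: The forecaster expected the furan to be a poor diene and the alkene to give up its conjugation with the imidazole ring and the carbonyl. It judged this partner only moderately activated, with no Lewis acid or protonation to help. It thought the donor ring on C6 would push the barrier somewhat upward. It reasoned that dispersion contact between the furan and the extended substrate would offset some of these costs.

B: Now the calculation.

A: In kind, the step is a Diels-Alder reaction. OrbMol v2 (a neural network potential) gave both geometries and energies. The potential was built to copy ωB97M-V with def2-TZVPD. A small network taught on like steps at the potential's target DFT level corrected geometries and energies alike. The scale is gas-phase electronic energy, from the separate molecules.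

B: How large is the barrier?

A: The computation returns a barrier that comes to 19.4 kcal/mol. The blind guess of 20.0 kcal/mol for the barrier proved 0.6 kcal/mol too high. One initial conformer underlies the barrier.

B: And the reaction as a whole?

A: It carries a -10.8 kcal/mol reaction energy, between the separated, relaxed molecules of both sides.

B: How far have the bonds changed at the transition state?

A: Bond orders (Wiberg) and charges are those of GFN2-xTB. The two new bonds appear as C6-C5 with a bond order of 0.35 at the saddle point and C4-C9 with a bond order of 0.35. The alkene of the substrate shows C4-C6 with a bond order of 1.39. The furan ring has C5-C1 with a bond order of 1.30, C1-C2 with a bond order of 1.55 and C2-C9 with a bond order of 1.30.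

B: Which way does charge go?

A: The furan has given up electron density at the transition state, and the substrate has taken up electron density at the saddle point.

B: What do the new bonds measure in the product?

A: Here we have a C6-C5 distance of 1.57 Å in the path's last minimum and C4-C9 at 1.57 Å at the path's end.

B: And at the transition state?

A: The bond at C5 stands as C6-C5 at 2.12 Å in the transition structure. The guess of 2.08 Å for C6-C5 was 0.04 Å too short. The bond at C9 stands as C4-C9 at 2.11 Å in the transition structure. The forecast of 2.42 Å for C4-C9 ended up 0.31 Å too long. The carbonyl group on the alkene lies away from the diene (exo), and the other approach is not told here.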